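Which bonds change in the step `N#C[C:9]#[N+:3][O-:7].CC[C:4]#[C:8]C(=O)OC>>CC[c:4]1[c:9](C#N)[n:3][o:7][c:8]1C(=O)OC`, and how high is its barrier? As drawn, from left to right, this step is a 1,3-dipolar cycloaddition of a nitrile oxide to an alkyne. Two bonds have to be made, C9-C4 and O7-C8, and the drawing breaks none. In `N#C[C:9]#[N+:3][O-:7]`, C9 is the carbon of the nitrile oxide: it bears a cyano group and is triply bonded to N3, which carries the formal positive charge and is singly bonded to O7, the atom with the formal negative charge. In `CC[C:4]#[C:8]C(=O)OC`, C4 and C8 are the two carbons of the triple bond; C4 bears an ethyl group and C8 a methyl ester group. New in the product `CC[c:4]1[c:9](C#N)[n:3][o:7][c:8]1C(=O)OC` is a five-membered ring closed by C9-C4 and O7-C8. C9-N3 and C4-C8, triple in the reactants, are now ring bonds; C9 bears the cyano group, C4 the ethyl group and C8 the ester group, while N3 and O7 carry no formal charge. On geometries from B3LYP-D3(BJ)/def2-SVP throughout: electronic energies in the gas phase, with barriers from the separated molecules. At B3LYP/def2-SVP this step's barrier is 17.9 kcal/mol, at B3LYP-D3(BJ)/def2-SVP 11.3 kcal/mol: a move by -6.6 kcal/mol. In its class, 138 steps computed alike, the same change comes to -6.9 kcal/mol in the median and to between -8.5 kcal/mol and -5.2 kcal/mol in eight of ten: this step lies inside that span. For a next step of this class computed alike: add the class's median to the barrier at B3LYP/def2-SVP and allow for 1.7 kcal/mol: in eight of ten or more of these steps the sum lay that near the barrier at B3LYP-D3(BJ)/def2-SVP. Taken as it is, this step's barrier at B3LYP/def2-SVP misses the one at B3LYP-D3(BJ)/def2-SVP by 6.6 kcal/mol; adding the median gives 11.0 kcal/mol and leaves 0.3 kcal/mol: within the allowance. This step belongs to the 138 steps counted.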